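`C[O:3][C:7](=[O:9])/[C:6](C)=[C:1](\C)N`

Study note, straight off the drawing: the ester carbon C7 carries the methoxy oxygen O3 and the carbonyl oxygen O9; next to it stands C6 with a methyl group, and C6 is double-bonded to C1, which bears a methyl group and an amino group. The step as drawn: `C[O:3][C:7](=[O:9])/[C:6](C)=[C:1](\C)N>>C[O:3][C:1](C)(N)[C:6](C)=[C:7]=[O:9]`. The class of this step gathers steps that start from one molecule, drawn from two public data sets and recomputed at one level, in each of which, as here, a carbon-oxygen bond forms, a carbon-oxygen bond breaks, a carbon-carbon single bond becomes a double bond and a carbon-carbon double bond becomes a single bond. In the steps of one class the same bonds change and the same ones share an atom; the members have at most 10 non-hydrogen atoms.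

The reactant is one open-chain molecule, an unsaturated ester whose amino group sits on C1, two bonds from the ester carbon C7. Neither C1 nor C6 carries a hydrogen. The carbon-oxygen bond that breaks is the single bond of the ester, C7-O3. The one that forms is C1-O3, on the carbon that holds the amino group, so the methoxy oxygen changes partner from C7 to C1. In the carbon chain, C6-C1 drops to a single bond and C7-C6 rises to a double bond. At the saddle point C1, C6, C7 and O3 form a four-membered ring, and O9 lies outside it. The product is a ketene, open-chain again: C6, C7 and O9 make up the new ketene unit, and C1 is now a saturated carbon bearing the methoxy and amino groups on one centre, beside its methyl group.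

The two barriers are taken from the minimum at the reactant end of the path; one level serves throughout, B3LYP-D3(BJ)/def2-SVP, for geometries and harmonic frequencies too; free energies are for an ideal gas at 1 atm, 298.15 K; in this class one molecule passes through the saddle point. Three terms lead from the electronic barrier to the free energy of activation: zero-point energy, thermal enthalpy, and minus the temperature times the entropy, each as a change. -1.1 kcal/mol: that is the correction of this step, whose barrier is 48.5 kcal/mol in electronic energy and 47.4 kcal/mol in free energy. In the 284 steps counted for this class the median correction is -2.2 kcal/mol, four in five from -3.3 kcal/mol to -0.7 kcal/mol; this step's correction lies inside that range. To estimate a further step of this class, take 2.2 kcal/mol off its electronic barrier and expect to be within 1.5 kcal/mol, as for at least four in five counted steps. Tried on this step: 48.5 kcal/mol with 2.2 kcal/mol taken off comes to 46.3 kcal/mol; the calculation gives 47.4 kcal/mol: 1.1 kcal/mol off, inside the margin.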